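`COC(=O)c1ccc([C:9]2=[CH:7][C@@H:2]3O[C@H:6]2[CH:5]=[CH:1]3)cc1`

A: One position varies here, the group on C9, and five groups are tried there: 4-(methoxycarbonyl)phenyl in `COC(=O)c1ccc(C2=C[C@H]3C=C[C@@H]2O3)cc1`, 3,5-difluorophenyl in `Fc1cc(F)cc(C2=C[C@H]3C=C[C@@H]2O3)c1`, nitro in `O=[N+]([O-])C1=C[C@H]2C=C[C@@H]1O2`, bromo in `BrC1=C[C@@H]2C=C[C@H]1O2` and trifluoromethyl in `FC(F)(F)C1=C[C@@H]2C=C[C@H]1O2`.

B: What do all five share, apart from the bicyclic frame?

A: The same change of bonds. Take the first member: `COC(=O)c1ccc([C:9]2=[CH:7][C@@H:2]3O[C@H:6]2[CH:5]=[CH:1]3)cc1>>COC(=O)c1ccc(-[c:9]2[cH:7][cH:2]o[cH:6]2)cc1.[CH:1]#[CH:5]`. Two bonds break, C2-C1 and C6-C5, and none forms between atoms that were apart. C5 and C1 leave as `[CH:1]#[CH:5]`, with C5-C1 going from the double bond of the reactant to a triple bond. What stays behind is `COC(=O)c1ccc(-c2ccoc2)cc1`, which carries a five-membered ring with one oxygen in it.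

B: And inside that ring?

A: C2-C7 gains double-bond character, C9-C6 gains double-bond character, and C7-C9 drops to a single bond. The nitro member goes the same way: `O=[N+]([O-])[C:9]1=[CH:7][C@@H:2]2O[C@H:6]1[CH:5]=[CH:1]2>>O=[N+]([O-])[c:9]1[cH:7][cH:2]o[cH:6]1.[CH:1]#[CH:5]`.

B: Where does the varied group stand relative to the two breaking bonds?

A: C9 carries neither of them. It is bonded to C6 and to C7, and C7 is bonded to C2. Counting along the ring, the group stands two bonds from C6 and three bonds from C2. The two bridgehead carbons are therefore different as drawn.

B: How would you sort the five groups?

A: By the atom attached to C9. The 4-(methoxycarbonyl)phenyl and 3,5-difluorophenyl members attach a carbon of a six-membered ring. The trifluoromethyl member attaches a carbon bearing three fluorines, the nitro member a nitrogen, the bromo member a halogen.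

B: Then how high is the climb for each group?

A: First the convention: the level is ωB97M-V/def2-TZVP//B3LYP-D3(BJ)/def2-SVP in the gas phase and the energies are given in electronic energy, unless something else is named; a barrier is counted from the reactant at its lowest located minimum. For the two members with a six-membered ring on C9, the barrier in electronic energy above the reactant at its lowest located minimum at ωB97M-V/def2-TZVP//B3LYP-D3(BJ)/def2-SVP in the gas phase for the 4-(methoxycarbonyl)phenyl member, 41.6 kcal/mol, and that for the 3,5-difluorophenyl member, 41.6 kcal/mol, are about the same. Turning to two of the groups without such a ring, the barrier in electronic energy above the reactant at its lowest located minimum at ωB97M-V/def2-TZVP//B3LYP-D3(BJ)/def2-SVP in the gas phase for the bromo member, 42.0 kcal/mol, and that for the trifluoromethyl member, 41.9 kcal/mol, are about the same. The remaining group gives a barrier of 40.8 kcal/mol in electronic energy above the reactant at its lowest located minimum at ωB97M-V/def2-TZVP//B3LYP-D3(BJ)/def2-SVP in the gas phase for the nitro member.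

B: How wide is the whole spread?

A: The five barriers span a range of 1.2 kcal/mol between the lowest and the highest value of the barrier in electronic energy above the reactant at its lowest located minimum at ωB97M-V/def2-TZVP//B3LYP-D3(BJ)/def2-SVP in the gas phase in the series.

B: Which other quantity moves from member to member? Start with one length. How stretched is C2-C1 at the transition state?

A: In rising order of the length of C2-C1 at the transition state: the bromo member, 2.19 Å, and the trifluoromethyl member, 2.19 Å, about the same; the 3,5-difluorophenyl member, 2.23 Å, and the 4-(methoxycarbonyl)phenyl member, 2.24 Å, about the same; the nitro member, 2.29 Å.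

B: Now the reaction energy. What does each member give?

A: For the group with the nitrogen on C9, the calculation places a reaction energy for the nitro member of 15.6 kcal/mol in electronic energy between the separate, relaxed molecules of the two sides at ωB97M-V/def2-TZVP//B3LYP-D3(BJ)/def2-SVP in the gas phase. The trifluoromethyl group comes with a reaction energy for the trifluoromethyl member of 15.5 kcal/mol in electronic energy between the separate, relaxed molecules of the two sides at ωB97M-V/def2-TZVP//B3LYP-D3(BJ)/def2-SVP in the gas phase. Next stands a reaction energy for the 3,5-difluorophenyl member of 16.2 kcal/mol in electronic energy between the separate, relaxed molecules of the two sides at ωB97M-V/def2-TZVP//B3LYP-D3(BJ)/def2-SVP in the gas phase. Its ring-bearing partner has a reaction energy for the 4-(methoxycarbonyl)phenyl member of 16.4 kcal/mol in electronic energy between the separate, relaxed molecules of the two sides at ωB97M-V/def2-TZVP//B3LYP-D3(BJ)/def2-SVP in the gas phase. The halogen comes with a reaction energy for the bromo member of 16.8 kcal/mol in electronic energy between the separate, relaxed molecules of the two sides at ωB97M-V/def2-TZVP//B3LYP-D3(BJ)/def2-SVP in the gas phase.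

B: How far have the breaking bonds come at the saddle point, counted by bond order?

A: One definition comes in here: by bond order is meant the Wiberg bond order in the IAO basis, by charge the IAO charge, at B3LYP-D3(BJ)/def2-SVP. On average the two breaking bonds stand at 59% of their change in bond order at the transition state of the nitro member, and on average the two breaking bonds stand at 60% of their change in bond order at the transition state of the bromo member. For the aryl groups and the trifluoromethyl group, on average the two breaking bonds stand at 60% of their change in bond order at the transition state of the 3,5-difluorophenyl member, on average the two breaking bonds stand at 60% of their change in bond order at the transition state of the 4-(methoxycarbonyl)phenyl member and on average the two breaking bonds stand at 59% of their change in bond order at the transition state of the trifluoromethyl member.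

B: And the position of each transition state along the path?

A: The transition state of the nitro member is central, and the transition state of the bromo member is late. For the others, the transition state of the 3,5-difluorophenyl member is central, the transition state of the trifluoromethyl member is central and the transition state of the 4-(methoxycarbonyl)phenyl member is central.

B: Does the bromo member separate its two breaking bonds?

A: In the computed structure, at the transition state of the bromo member, C2-C1 and C6-C5 are about equally far along.

B: How evenly do the bonds change across the series?

A: The optimised structures have a synchronicity of 0.90 at the transition state of the nitro member, a synchronicity of 0.94 at the transition state of the 4-(methoxycarbonyl)phenyl member and a synchronicity of 0.95 at the transition state of the 3,5-difluorophenyl member. The remaining two show a synchronicity of 0.97 at the transition state of the trifluoromethyl member and a synchronicity of 0.98 at the transition state of the bromo member.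

B: One last look at the atoms. C6 is the bridgehead bonded to C9, and C2 is the one across the ring. What charges do they carry at the saddle point?

A: The nitro member has 0.07 e on C6 at the transition state of the nitro member and 0.05 e on C2. The bromo member has 0.05 e on C6 at the transition state of the bromo member and 0.06 e on C2. The 4-(methoxycarbonyl)phenyl member has 0.06 e on C6 at the transition state of the 4-(methoxycarbonyl)phenyl member and 0.05 e on C2.

B: And the two carbons that leave, C5 and C1?

A: In the nitro member the calculation locates -0.20 e on C5 at the transition state of the nitro member and -0.20 e on C1. The bromo member carries -0.21 e on C5 at the transition state of the bromo member and -0.22 e on C1.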